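`CC[N:9](/[CH:4]=[N:8]/COC(C)=O)[C:7](C)=O`

What happens to this acetyl shift when the group on N8 is changed from trifluoromethyl to acetoxymethyl?

Start with what stays the same. In both reactions the acetyl carbon C7 moves from N9 to N8, N9 keeps its ethyl group, and C4, with its one hydrogen, stands between the two nitrogens. For the acetoxymethyl member the step is drawn as `CC[N:9](/[CH:4]=[N:8]/COC(C)=O)[C:7](C)=O>>CC/[N:9]=[CH:4]/[N:8](COC(C)=O)[C:7](C)=O`, and for the trifluoromethyl member as `CC[N:9](/[CH:4]=[N:8]/C(F)(F)F)[C:7](C)=O>>CC/[N:9]=[CH:4]/[N:8](C(F)(F)F)[C:7](C)=O`. In each, C7-N8 forms and C7-N9 breaks, while N9-C4 rises to a double bond and C4-N8 drops to a single bond.

The one change is the group on N8, and N8 is an atom that gains a bond. The varied group therefore sits directly on a reacting atom. Each group is attached there through a carbon: the acetoxymethyl group through a methylene carbon bearing the ester oxygen, the trifluoromethyl group through a carbon bearing three fluorines. Two questions are open. How high is the barrier in each member? And how do the bonds to C7 stand at each transition state?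

Take the barrier. Unless something else is named, an energy here is an electronic energy at ωB97M-V/def2-TZVP on geometries from B3LYP-D3(BJ)/def2-SVP in the gas phase and a barrier is counted from the minimum at the reactant end of the path. Going from the trifluoromethyl member to the acetoxymethyl member lowers the barrier in electronic energy above the minimum at the reactant end of the path at ωB97M-V/def2-TZVP//B3LYP-D3(BJ)/def2-SVP in the gas phase by 3.9 kcal/mol, from 40.7 kcal/mol to 36.8 kcal/mol.

For the transition states we need two terms: by bond order is meant the Wiberg bond order in the IAO basis, by charge the IAO charge, at B3LYP-D3(BJ)/def2-SVP. As for their position on the path, the transition state is central in both members.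

The group stands on N8. The bond to ask about now is C7-N8, the one forming at that nitrogen. How far has it come? The share of its change in bond order that C7-N8 has made at the transition state of the acetoxymethyl member, 51%, is larger than that at the transition state of the trifluoromethyl member, 45%. And what about the breaking bond, C7-N9, at the other nitrogen? The share of its change in bond order that C7-N9 has made at the transition state of the trifluoromethyl member, 60%, is larger than that at the transition state of the acetoxymethyl member, 50%. Comparing the two bonds inside one member, C7-N8 and C7-N9 are about equally far along at the transition state of the acetoxymethyl member.

What charge do the reacting atoms carry at these transition states? On the nitrogen that bears the group, the charge on N8 at the transition state of the acetoxymethyl member, -0.27 e, is more positive than that at the transition state of the trifluoromethyl member, -0.35 e. On the nitrogen that C7 is leaving, the charge on N9 at the transition state of the acetoxymethyl member, -0.22 e, is more positive than that at the transition state of the trifluoromethyl member, -0.25 e. At C7 itself, the acetoxymethyl member shows 0.45 e on C7 at the transition state of the acetoxymethyl member, and the trifluoromethyl member shows 0.47 e on C7 at the transition state of the trifluoromethyl member.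

Where does each step end? The reaction energy in electronic energy between the minima at the two ends of the path at ωB97M-V/def2-TZVP//B3LYP-D3(BJ)/def2-SVP in the gas phase for the acetoxymethyl member, 0.7 kcal/mol, is lower than that for the trifluoromethyl member, 15.6 kcal/mol.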